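`C[C:3]#[N+:2][S-:5].COC[CH:1]=[C:8](C)C`

Let us write down the bonds. We have to make one bond at C3 and one at S5 of `C[C:3]#[N+:2][S-:5]`, and the atoms at the other ends of those bonds are C1 and C8 of `COC[CH:1]=[C:8](C)C`. Nothing has to break outright: C1-C8 drops to a single bond, and C3-N2 drops to a double bond. Both changes stand in each drawing we make on this board.

Look at the ends. In the first molecule the chain runs C3, N2, S5, with a methyl group on C3, a formal positive charge on N2 and a formal negative charge on S5. In the second molecule, C1 carries a hydrogen and the methoxymethyl group, and C8 carries two methyl groups. We have two ends on one side and two ends on the other, and that leaves two ways to pair them up.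

Here is one pairing: `C[C:3]#[N+:2][S-:5].COC[CH:1]=[C:8](C)C>>COC[C@@H:1]1[C:3](C)=[N:2][S:5][C:8]1(C)C`. We call it the methyl-bearing carbon at sulfur path: C3-C1 forms, S5-C8 forms, and we arrive at `COC[C@@H:1]1[C:3](C)=[N:2][S:5][C:8]1(C)C`. Walking round that ring, we meet C1, C3, N2, S5, C8 and come back to C1. The other pairing is `C[C:3]#[N+:2][S-:5].COC[CH:1]=[C:8](C)C>>COC[C@@H:1]1[S:5][N:2]=[C:3](C)[C:8]1(C)C`, the methyl-bearing carbon at carbon path: C3-C8 forms, S5-C1 forms, and we arrive at `COC[C@@H:1]1[S:5][N:2]=[C:3](C)[C:8]1(C)C`. Here the walk goes C1, S5, N2, C3, C8 and back to C1. Each product is a five-membered ring. The formal charges of the first molecule are gone from both.

That is the fork. For our talk of bonds, by bond order is meant the Wiberg bond order in the IAO basis, at B3LYP-D3(BJ)/def2-SVP. Now the open questions go up on the board. How far has each new bond come at each transition state? Do the two bonds of a path come along evenly? How high is each barrier? How do the two reaction energies stand to one another?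

We take the pairing of C3 with C1 to its transition state. In the calculation, C3-C1 stands at 31% of its change in bond order at the transition state of the methyl-bearing carbon at sulfur path, and S5-C8 stands at 26% of its change in bond order. For the pair, the two forming bonds have made 28% of their change in bond order on average, and the structure comes with a synchronicity of 0.90 at the transition state of the methyl-bearing carbon at sulfur path.

Then we do the same for the pairing of C3 with C8. Here C3-C8 stands at 30% of its change in bond order at the transition state of the methyl-bearing carbon at carbon path, and S5-C1 stands at 27% of its change in bond order. For this pair, the two forming bonds have made 29% of their change in bond order on average, and the structure comes with a synchronicity of 0.96 at the transition state of the methyl-bearing carbon at carbon path.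

Those are two saddle points on the board, and we want their heights. The level is ωB97M-V/def2-TZVP//B3LYP-D3(BJ)/def2-SVP in the gas phase and the energies are given in electronic energy, unless something else is named; a barrier is counted from the separated molecules. Both paths leave from `CC#[N+][S-]` and `COCC=C(C)C`, the molecules we wrote down at the start. The calculation sets the two paths side by side, and going from the methyl-bearing carbon at carbon path to the methyl-bearing carbon at sulfur path lowers the barrier in electronic energy above the separated molecules at ωB97M-V/def2-TZVP//B3LYP-D3(BJ)/def2-SVP in the gas phase by 2.1 kcal/mol, from 12.6 kcal/mol to 10.5 kcal/mol. The methyl-bearing carbon at sulfur path is favoured over the methyl-bearing carbon at carbon path, of the paths computed.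

What sets the two transition states apart? We begin with how much bond making each one holds. In the computed structures, the mean share of their change in bond order that the two forming bonds have made at the transition state of the methyl-bearing carbon at carbon path, 29%, and that at the transition state of the methyl-bearing carbon at sulfur path, 28%, are about the same. Next we ask about the balance between the two new bonds of each path. The synchronicity at the transition state of the methyl-bearing carbon at carbon path, 0.96, is larger than that at the transition state of the methyl-bearing carbon at sulfur path, 0.90. Where along the path do the two saddle points stand? The transition state is early in both paths.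

And beyond the saddle points, at the two rings we drew? As computed, the reaction energy in electronic energy between the separate, relaxed molecules of the two sides at ωB97M-V/def2-TZVP//B3LYP-D3(BJ)/def2-SVP in the gas phase on the methyl-bearing carbon at carbon path, -50.5 kcal/mol, and that on the methyl-bearing carbon at sulfur path, -50.5 kcal/mol, are about the same. One last pair of barriers goes on the board beside the gap. The barrier in electronic energy above the separated molecules at B3LYP-D3(BJ)/def2-SVP in the gas phase on the methyl-bearing carbon at sulfur path, 4.7 kcal/mol, is lower than that on the methyl-bearing carbon at carbon path, 7.3 kcal/mol.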